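All the forecaster could see were the drawn structures, the bonds that change, the level and the medium; what it could not see was any number from the calculation. Here is the step as drawn: `C[C:9](C)=[N+:3]=[N-:7].CC(=O)OCC[C:6]#[CH:4]>>CC(=O)OCC[C:6]1=[CH:4][C:9](C)(C)[N:3]=[N:7]1`. The step drawn here, read from left to right, is a 1,3-dipolar cycloaddition of a diazo compound to an alkyne. Partner A is `C[C:9](C)=[N+:3]=[N-:7]`, which bears N3, N7 and C9, and partner B is `[CH:4]#[C:6]CCOC(C)=O`, which bears C4 and C6.

Read the drawing as a chemist would. C9 is the diazo carbon and carries two methyl groups, N3 is the central nitrogen, and N7 is the terminal nitrogen. On the other side, C4 is the terminal alkyne carbon with its hydrogen, and C6 is the internal alkyne carbon, which carries a two-carbon chain ending in the ester group. Two bonds form, C9-C4 and N7-C6. In the drawn product, C6, C4, C9, N3 and N7 make a five-membered ring, and C9 is a saturated carbon holding both methyl groups. C9-N3 drops to a single bond. The drawn ring has one double bond between C4 and C6 and another between N3 and N7.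

From these structures the forecaster reasoned that the two methyl groups would make C9 more nucleophilic. It expected the filled orbital of the diazo compound to do the main work with the empty orbital of the alkyne. The forecaster thought that the chain on C6 would raise that empty orbital, and that bending the diazo unit and the alkyne should stay cheap. It reasoned its way from these points to a single figure for the barrier above the complex of the two partners. The forecaster reasoned that C9-C4 would be the leading contact. It expected a clearly shorter C9-C4 distance than N7-C6 distance at the transition state. The forecaster reasoned that both contacts would still be long beside the final bonds, and that the triple bond would only be beginning to bend. It concluded that the transition state would be early.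

The calculation takes up these points one at a time, beginning with the geometry. Along the route from the complex to the product, the path has a single stage. The saddle point shows a C9-C4 distance of 2.23 Å at the transition state. The forecast of 2.25 Å for C9-C4 turned out 0.02 Å too long, which counts as a hit. The finished ring has a C9-C4 distance of 1.50 Å at the product end of the path. The other new bond shows an N7-C6 distance of 2.38 Å at the transition state. For this distance, the forecast of 2.55 Å for N7-C6 turned out 0.17 Å too long. In the product the same pair sits at an N7-C6 distance of 1.44 Å at the product end of the path.

Next come bond orders and charges, and the charges are IAO charges and the bond orders are of Wiberg's kind, in the IAO basis, at B3LYP-D3(BJ)/def2-SVP. How far have the two new bonds come at the saddle point? The calculation has a C9-C4 bond order of 0.29 at the transition state and an N7-C6 bond order of 0.22. Among the bonds the partners brought with them, the same structure has a C9-N3 bond order of 1.29, a C4-C6 bond order of 2.58 and an N3-N7 bond order of 2.27. Put as progress along the way, C9-C4 has made 29% of its change in bond order, and N7-C6 has made 21% of its change in bond order. The two forming bonds have made 25% of their change in bond order on average. The blind forecast that the transition state would be early holds: the transition state is early.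

Charge moves as well: partner A has given up 0.12 e of charge at the transition state, and partner B has taken up 0.12 e of charge at the transition state. The diazo end shows -0.06 e on C9 at the reactant end of the path and 0.05 e on C9 at the transition state. The terminal nitrogen shows -0.20 e on N7 at the reactant end of the path and -0.13 e on N7 at the transition state.

Now to the energy of the step. Energies are given in electronic energy at ωB97M-V/def2-TZVP//B3LYP-D3(BJ)/def2-SVP in the gas phase and a barrier is counted from the complex of the two partners, unless something else is named. Among the orbitals of the separate molecules, partner A has the HOMO of partner A at -5.4 eV at B3LYP-D3(BJ)/def2-SVP and partner B has the LUMO of partner B at 0.3 eV at B3LYP-D3(BJ)/def2-SVP. Across the pair, the gap from the HOMO of partner B to the LUMO of partner A at B3LYP-D3(BJ)/def2-SVP, 6.4 eV, is larger than the gap from the HOMO of partner A to the LUMO of partner B at B3LYP-D3(BJ)/def2-SVP, 5.7 eV. Getting each partner into its shape at the saddle point has a price: the electronic distortion energy of partner A at B3LYP-D3(BJ)/def2-SVP in the gas phase, 15.1 kcal/mol, is larger than that of partner B, 9.5 kcal/mol. Against that stands an electronic interaction energy of -18.3 kcal/mol between the two distorted partners at the transition state at B3LYP-D3(BJ)/def2-SVP in the gas phase. For the whole step the calculation finds a reaction energy of -56.4 kcal/mol at ωB97M-V/def2-TZVP//B3LYP-D3(BJ)/def2-SVP in the gas phase, in electronic energy, between the minima at the two ends of the path. A first figure for the climb is a 6.4 kcal/mol barrier at B3LYP-D3(BJ)/def2-SVP in the gas phase, in electronic energy, above the separated molecules. The main figure is a 15.4 kcal/mol barrier at ωB97M-V/def2-TZVP//B3LYP-D3(BJ)/def2-SVP in the gas phase, in electronic energy, above the complex of the two partners. The blind forecast of 17.0 kcal/mol for the barrier in electronic energy above the complex of the two partners at ωB97M-V/def2-TZVP//B3LYP-D3(BJ)/def2-SVP in the gas phase turned out 1.6 kcal/mol too high, which counts as a hit.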